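I look at the drawing first: `CC(C)(C)/[CH:1]=[N+:8](/C)[O-:7].O=C[CH:4]=[CH2:6]>>CC(C)(C)[C@@H:1]1[N:8](C)[O:7][CH2:6][C@H:4]1C=O`. C1 carries a tert-butyl group and is joined by a double bond to N8. N8 bears a methyl group and O7, with a formal plus charge on N8 and a formal minus charge on O7. C4 carries a formyl group. C6 is a bare methylene end. C1-C4 forms, and O7-C6 forms. C1-N8 drops to a single bond, and C4-C6 drops to a single bond. That closes a five-membered ring of C1, C4, C6, O7 and N8. The step drawn here, read from left to right, is a 1,3-dipolar cycloaddition of a nitrone to an alkene.

How high is the barrier? The forecaster reasoned that the tert-butyl group on C1 would obstruct the forming C1-C4 bond. It reasoned that this should put the barrier above the simplest cases. The forecaster thought that the endo, s-cis arrangement would add a further penalty.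

And the energy of the whole step? The forecaster argued that trading the alkene pi bond and the nitrone's carbon-nitrogen double bond for two new sigma bonds should be strongly downhill. It mistook the tert-butyl and formyl groups on neighbouring ring carbons for cis, though they are trans in the drawn product, and so expected them to erode some of that gain.

Now I need a number. I fix the terms: energies are given in electronic energy at ωB97M-V/def2-TZVP//B3LYP-D3(BJ)/def2-SVP in the gas phase and a barrier is counted from the separated molecules, unless something else is named. The climb comes out as a 9.2 kcal/mol barrier at ωB97M-V/def2-TZVP//B3LYP-D3(BJ)/def2-SVP in the gas phase, in electronic energy, above the separated molecules. The blind forecast of 15.0 kcal/mol for the barrier in electronic energy above the separated molecules at ωB97M-V/def2-TZVP//B3LYP-D3(BJ)/def2-SVP in the gas phase came out 5.8 kcal/mol too high.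

That is the bare electronic figure. I go on through the other kinds of energy. Zero-point energy comes in next, and I have an 11.2 kcal/mol barrier at ωB97M-V/def2-TZVP//B3LYP-D3(BJ)/def2-SVP in the gas phase, in electronic energy with zero-point energy, above the separated molecules. Enthalpy brings a 10.4 kcal/mol barrier at ωB97M-V/def2-TZVP//B3LYP-D3(BJ)/def2-SVP in the gas phase, in enthalpy, above the separated molecules. The free energy of activation is the free-energy difference between the saddle point and the starting state. I write down a 24.4 kcal/mol barrier at ωB97M-V/def2-TZVP//B3LYP-D3(BJ)/def2-SVP in the gas phase, in free energy (harmonic, 1 atm), above the separated molecules. Treating the low modes after Grimme, I get a 24.7 kcal/mol barrier at ωB97M-V/def2-TZVP//B3LYP-D3(BJ)/def2-SVP in the gas phase, in free energy (low modes after Grimme, 1 atm), above the separated molecules. For the other standard state I note a 22.5 kcal/mol barrier at ωB97M-V/def2-TZVP//B3LYP-D3(BJ)/def2-SVP in the gas phase, in free energy (harmonic, 1 M), above the separated molecules. The Grimme treatment there gives a 22.8 kcal/mol barrier at ωB97M-V/def2-TZVP//B3LYP-D3(BJ)/def2-SVP in the gas phase, in free energy (low modes after Grimme, 1 M), above the separated molecules.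

Now the starting point. The two partners can settle into a complex, and that is a zero of its own. Counted from there, I have a 13.4 kcal/mol barrier at ωB97M-V/def2-TZVP//B3LYP-D3(BJ)/def2-SVP in the gas phase, in electronic energy, above the complex of the two partners. The same zero in free energy gives a 15.9 kcal/mol barrier at ωB97M-V/def2-TZVP//B3LYP-D3(BJ)/def2-SVP in the gas phase, in free energy (low modes after Grimme, 1 atm), above the complex of the two partners. Next, the distance between the two zeros. Counted from the complex of the two partners the barrier in electronic energy at B3LYP-D3(BJ)/def2-SVP in the gas phase is 7.4 kcal/mol higher than counted from the separated molecules. One caution: in a basis of this size each partner borrows the other's basis functions once the two are close, which lowers the complex and the transition state by a few kcal/mol against the separated molecules (basis-set superposition).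

Where does the step lead? The path reaches a -26.6 kcal/mol reaction energy at ωB97M-V/def2-TZVP//B3LYP-D3(BJ)/def2-SVP in the gas phase, in electronic energy, between the minima at the two ends of the path. I also note a -19.5 kcal/mol reaction energy at B3LYP-D3(BJ)/def2-SVP in the gas phase, in electronic energy, between the minima at the two ends of the path. The separate molecules give a -30.7 kcal/mol reaction energy at ωB97M-V/def2-TZVP//B3LYP-D3(BJ)/def2-SVP in the gas phase, in electronic energy, between the separate, relaxed molecules of the two sides. The blind forecast of -27.0 kcal/mol for the reaction energy in electronic energy between the separate, relaxed molecules of the two sides at ωB97M-V/def2-TZVP//B3LYP-D3(BJ)/def2-SVP in the gas phase came out 3.7 kcal/mol too high.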